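The forecaster could see the two drawn molecules, the list of bonds that change, the method and the question; it could see no energy, no length and no bond order from the calculation. The whole step is `CO[c:2]1[cH:4][cH:6]o[cH:5]1.C[CH:3]=[O:1]>>CO[C:2]1=[CH:4][C@H:6]2O[C@@H:5]1[O:1][C@@H:3]2C`. As to the names, partner A is `CO[c:2]1[cH:4][cH:6]o[cH:5]1`, which bears C2, C4, C5 and C6, and partner B is `C[CH:3]=[O:1]`, which bears O1 and C3. Partner A is a five-membered ring with one ring oxygen, and its methoxy group stands on C2. Partner B is an aldehyde that carries a methyl group on C3. In the drawing C6-C3 forms and C5-O1 forms. The drawing also has C4-C2 rise to a double bond, while C6-C4 drops to a single bond, C2-C5 drops to a single bond and C3-O1 drops to a single bond. The product is a bicyclic compound in which C5 is bonded to two oxygen atoms. The reacting atoms form a ring of six atoms at the saddle point, and the arrangement is exo.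

The forecaster reasoned that the five-membered ring would be a reluctant four-carbon partner, because it would have to give up the stabilization of its cyclic conjugation. It reasoned also that a simple aldehyde should be a weak two-atom partner. In the forecaster's view the methoxy group on C2 should push electron density mainly toward C5, and that would suit an attack of C5 on the carbonyl carbon. The forecaster argued that the pairing asked about joins C5 to the oxygen and C6 to the carbonyl carbon, so the methoxy group should help less than it could. The barrier was therefore expected to be high. For the geometry, the forecaster assumed that bonding to the carbonyl carbon would run ahead of bonding to the carbonyl oxygen, because the carbon should be the electrophilic end and the lone pairs of the oxygen should resist approach. The carbon-carbon contact was thus expected to be the shorter of the two. The forecaster thought that the reaction should release only a small amount of heat once the ring stabilization was spent, and it reasoned that the forming bonds should be of intermediate length. The forecaster concluded that the transition state would be central.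

The geometry comes before the energy. The optimised saddle point has a single imaginary frequency of 530i cm-1 and shows a C6-C3 distance of 1.87 Å at the transition state. On that contact, the forecast of 2.15 Å for C6-C3 is 0.28 Å longer than the calculated value. The other new contact appears as a C5-O1 distance of 2.03 Å. The forecast of 2.30 Å for C5-O1 is 0.27 Å longer than the calculated value.

The next question is how high the saddle point lies. A convention is needed here: unless something else is named, an energy here is an enthalpy at ωB97M-V/def2-TZVP on geometries from B3LYP-D3(BJ)/def2-SVP in the gas phase, and a barrier is counted from the separated molecules. Without thermal terms, the calculation finds a barrier in electronic energy above the separated molecules at B3LYP-D3(BJ)/def2-SVP in the gas phase that comes to 24.2 kcal/mol. The climb that was asked about is a barrier in enthalpy above the separated molecules at ωB97M-V/def2-TZVP//B3LYP-D3(BJ)/def2-SVP in the gas phase that comes to 27.3 kcal/mol. For this quantity, the blind forecast of 27.0 kcal/mol for the barrier in enthalpy above the separated molecules at ωB97M-V/def2-TZVP//B3LYP-D3(BJ)/def2-SVP in the gas phase lies 0.3 kcal/mol under the calculated value and counts as a hit. Across the whole step the computed result is a -0.5 kcal/mol reaction energy in enthalpy between the separate, relaxed molecules of the two sides at ωB97M-V/def2-TZVP//B3LYP-D3(BJ)/def2-SVP in the gas phase.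

What remains is the position of the saddle point along the bond changes. One definition applies to what follows: by bond order is meant the Wiberg bond order in the IAO basis, by charge the IAO charge, at B3LYP-D3(BJ)/def2-SVP. For the carbon-carbon contact, C6-C3 has made 63% of its change in bond order at the transition state. For the carbon-oxygen contact, C5-O1 has made 40% of its change in bond order. Over both, the two forming bonds have made 51% of their change in bond order on average. The blind forecast that the transition state would be central holds: this is a central transition state.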